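Study notes on one step, read from the drawing first: `[CH:2]#[N+:5][NH-:1].C[C:4](C1CCC1)=[CH2:8]>>C[C@@:4]1(C2CCC2)[CH:2]=[N:5][NH:1][CH2:8]1`. C4 carries a methyl group and a cyclobutyl group, C8 is an unsubstituted methylene end, and C2 and N1 each carry one hydrogen. N5 sits between C2 and N1 with a formal positive charge, and N1 has the formal negative charge.

As drawn, from left to right, this step is a 1,3-dipolar cycloaddition of a nitrile imine to an alkene. Partner A is `[CH:2]#[N+:5][NH-:1]`, which bears N1, C2 and N5, and partner B is `[CH2:8]=[C:4](C)C1CCC1`, which bears C4 and C8.

Two bonds form, C2-C4 and N1-C8. C4-C8 drops to a single bond, and C2-N5, drawn triple in partner A, is drawn double in the product. The product ring has five atoms, and C4 becomes a quaternary stereocentre.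

Convention for everything below: by bond order is meant the Wiberg bond order in the IAO basis, by charge the IAO charge, at B3LYP-D3(BJ)/def2-SVP.

The forecaster reasoned that the two alkyl groups on C4 should raise the occupied orbital of partner B. It thought this would suit partner A. It expected those same groups to push the barrier slightly upward. Those groups should also resist close approach at C4, so the forecaster expected C2-C4 to be the longer bond at the transition state. The forecaster reasoned that a bond from nitrogen to carbon should be shorter than one between two carbons, and it expected N1-C8 to have progressed further in bond order.

On to the transition state, where the reacting atoms form a ring of five atoms. The optimised structure has 2.30 Å for C2-C4 and 2.41 Å for N1-C8 at the transition state. The forecast that C2-C4 would be the longer bond did not hold. The forecast of 2.40 Å for C2-C4 proved 0.10 Å too long, which counts as a hit. On the nitrogen end, the forecast of 2.15 Å for N1-C8 proved 0.26 Å too short.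

How far have the bond orders moved at this point? C2-C4 has covered 26% of the way to its product bond order, and N1-C8 has covered 24% of the way to its product bond order. The blind forecast that N1-C8 would be further along than C2-C4 at the transition state stays open: the calculation does not settle it. Of the multiple bonds in the partners, the structure keeps a C2-N5 bond order of 2.12 at the transition state and a C4-C8 bond order of 1.63.

Where between the partners and the product does this point lie? The two forming bonds have made 25% of their change in bond order on average at the transition state, and the transition state is early. The path runs in one stage.

Now the energies. Unless something else is named, an energy here is an electronic energy at ωB97M-V/def2-TZVP on geometries from B3LYP-D3(BJ)/def2-SVP in the gas phase and a barrier is counted from the complex of the two partners. How high is the step? The calculation gives a barrier that comes to 16.1 kcal/mol above the complex of the two partners, in electronic energy at ωB97M-V/def2-TZVP//B3LYP-D3(BJ)/def2-SVP in the gas phase. The blind forecast of 13.0 kcal/mol for the barrier in electronic energy above the complex of the two partners at ωB97M-V/def2-TZVP//B3LYP-D3(BJ)/def2-SVP in the gas phase proved 3.1 kcal/mol too low.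

What does it cost to bend each partner into shape, and what comes back from their interaction? The 12.3 kcal/mol of electronic energy to distort partner A, the 6.4 kcal/mol of electronic energy to distort partner B and the electronic interaction energy of -11.1 kcal/mol between them add up to the barrier of 7.6 kcal/mol in electronic energy above the separated molecules at B3LYP-D3(BJ)/def2-SVP in the gas phase.

Where does the step end? The path closes with a reaction energy of -60.8 kcal/mol between the minima at the two ends of the path, in electronic energy at ωB97M-V/def2-TZVP//B3LYP-D3(BJ)/def2-SVP in the gas phase.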